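Reacting atoms and their groups, straight off the drawing: `CO[c:1]1[cH:4][cH:2]oc(=O)[cH:7]1.C[C:6]#[C:9]C(F)(F)F>>CO[C:1]1=[CH:4][C@H:2]2OC(=O)[C@@H:7]1[C:9](C(F)(F)F)=[C:6]2C`. The step drawn here, read from left to right, is a Diels-Alder reaction of a 2-pyrone with an alkyne.

Left side, the pyrone: a six-membered ring of C1, C4, C2, the ring oxygen, the carbonyl carbon and C7. C7 carries one hydrogen and stands between the carbonyl carbon and C1, and C1 carries the methoxy group. C2 carries one hydrogen and is bonded to the ring oxygen. C4 carries a hydrogen as well and links C1 to C2. The other molecule on the left is the alkyne: C6 carries a methyl group, C9 carries a trifluoromethyl group, and the two share a triple bond.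

Mind the pairing. C7-C9 is a new bond, joining the ring carbon beside the carbonyl carbon to the alkyne carbon with the trifluoromethyl group. C2-C6 is the other new bond, joining the ring carbon on the oxygen to the alkyne carbon with the methyl group. Nothing is drawn as gone outright: the step has no bond marked as breaking. In the pyrone as drawn with alternating bonds, C7-C1 drops to a single bond, C4-C2 drops to a single bond, and C1-C4 rises to a double bond. C9-C6 is a double bond on the product side.

The right side is one bicyclic molecule. C2 and C7 are its bridgeheads, both drawn as stereocentres, and three two-atom bridges span them: C4 with C1, the ring oxygen with the carbonyl carbon, and C6 with C9.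

The comparison is of electronic energies in the gas phase; the geometries come from B3LYP-D3(BJ)/def2-SVP and stay the same at both levels; reaction energies are differences between the separate, relaxed molecules of the two sides. This step's reaction energy reads -37.6 kcal/mol at B3LYP-D3(BJ)/def2-SVP and -29.3 kcal/mol at B3LYP-D3(BJ)/def2-TZVP; the shift is +8.3 kcal/mol. Over 389 counted steps of this class, the median shift is +7.0 kcal/mol and eight of ten fall between +6.3 kcal/mol and +8.0 kcal/mol; this step is among those counted and lies over that span. As to a further step of the class, the estimate of the reaction energy at B3LYP-D3(BJ)/def2-TZVP is the value at B3LYP-D3(BJ)/def2-SVP plus 7.0 kcal/mol; the margin is 1.0 kcal/mol (how far the span above reaches from its median); the margin is on the shift between the two levels alone, not on how accurate either level is. This step by the rule: -37.6 kcal/mol plus 7.0 kcal/mol comes to -30.6 kcal/mol, where B3LYP-D3(BJ)/def2-TZVP gives -29.3 kcal/mol; 1.3 kcal/mol apart, outside the margin. B3LYP-D3(BJ)/def2-TZVP puts this step's reaction energy too high: on the same geometries ωB97M-V/def2-TZVP gives -39.1 kcal/mol.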